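`CC[C:5](=[O:6])/[C:4](c1ccoc1)=[C:3](/C)[O:1][C:9](C)=O>>CC/[C:5]([O:6][C:9](C)=O)=[C:4](\c1ccoc1)[C:3](C)=[O:1]`

`CC[C:5](=[O:6])/[C:4](c1ncco1)=[C:3](/C)[O:1][C:9](C)=O>>CC/[C:5]([O:6][C:9](C)=O)=[C:4](\c1ncco1)[C:3](C)=[O:1]`

Each of the two reactions drawn here, read from left to right, is a 1,5-shift of an acyl group between the two oxygens of an enol ester of a 1,3-dicarbonyl compound.

The single change between the two structures is the ring on C4: a furan ring in the 3-furyl member, bonded through a ring carbon one atom removed from the ring oxygen, and an oxazole ring in the oxazol-2-yl member, bonded through the ring carbon that lies between the ring nitrogen and the ring oxygen. Everything else in the two drawings is identical. Each reactant is built on the chain O1, C3, C4, C5, O6. C3 carries a methyl group and is double-bonded to C4. O1 carries an acetyl group, whose carbonyl carbon is C9. C5 is a ketone carbon, with O6 as its carbonyl oxygen and an ethyl group as its other substituent. In both reactions the acetyl group passes from O1 to O6: O6-C9 forms and O1-C9 breaks. As drawn, C3-O1 rises to a double bond, C4-C3 drops to a single bond, C5-C4 rises to a double bond and O6-C5 drops to a single bond. The changed ring stands on C4, the middle atom of the chain. C4 belongs to neither the forming nor the breaking bond, and C3 and C5 lie between it and the two oxygens. Each product is again an enol ester: C3 is now a ketone carbon with O1 as its carbonyl oxygen, the acetyl group sits on O6, and C5 carries the ethyl group and is double-bonded to C4, which still bears the ring.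

The two barriers have the same kind of zero: the reactant at its lowest located minimum; no lower barrier is named where the two lie within 1.0 kcal/mol; the numbers compared are electronic energies in the gas phase; no structure is optimised anew for either level: the geometries are those of B3LYP-D3(BJ)/def2-SVP. At B3LYP-D3(BJ)/def2-SVP, the 3-furyl member has a barrier of 12.2 kcal/mol and the oxazol-2-yl member one of 10.8 kcal/mol: the oxazol-2-yl member has the lower barrier, by 1.4 kcal/mol. The 3-furyl member comes to a barrier of 13.7 kcal/mol at ωB97M-V/def2-TZVP, the oxazol-2-yl member to one of 12.7 kcal/mol; with 1.0 kcal/mol between the two, the barriers are too close to call. Set against B3LYP-D3(BJ)/def2-SVP, ωB97M-V/def2-TZVP moves the 3-furyl member's barrier by +1.5 kcal/mol and the oxazol-2-yl member's by +1.9 kcal/mol: the gap (the oxazol-2-yl member's barrier less the 3-furyl member's) goes from -1.4 kcal/mol to -1.0 kcal/mol and so moves by 0.4 kcal/mol. Over 311 counted pairs, made of 235 reactions of this class, the median size of a barrier's move is 1.9 kcal/mol, that of a gap's move 0.4 kcal/mol; 0.8 kcal/mol or less is the move of eight gaps in ten; of the 175 pairs with a called gap at B3LYP-D3(BJ)/def2-SVP the order is the same at ωB97M-V/def2-TZVP for 146, the other way round for none and too close to call for 29; this pair is one of those counted. Turning to a further pair of the class, the estimate of the gap at ωB97M-V/def2-TZVP is the gap at B3LYP-D3(BJ)/def2-SVP, to within 0.8 kcal/mol in eight cases of ten; a single barrier is another matter: its median move, 1.9 kcal/mol, is at least twice the gap's, 0.4 kcal/mol; what is counted is what the change of level does to a pair's gap, not the error of either level. Here the gap moves by 0.4 kcal/mol, which is within the allowance of 0.8 kcal/mol; the pair's order, called at B3LYP-D3(BJ)/def2-SVP, comes too close to call at ωB97M-V/def2-TZVP.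

How often such an estimate holds was counted on some computed cases of the class; for further cases it may hold less often.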